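`C#CC[C@@H:1]([C:3]#[CH:6])[OH:2]`

Which bonds have to be made and broken at O2, C1 and C6 in `C#CC[C@@H:1]([C:3]#[CH:6])[OH:2]>>C#CC[CH:1]=[C:3]=[CH:6][OH:2]`?

This step is classed by the bonds that change in it: a carbon-oxygen bond forms, a carbon-oxygen bond breaks, a carbon-carbon single bond becomes a double bond and a carbon-carbon triple bond becomes a double bond; the other members are steps that start from one molecule, taken from two public data sets and computed anew, that share this pattern. In the steps of one class the same bonds change and the same ones share an atom; the members have at most 8 non-hydrogen atoms.

O2-C6 is the bond to be made, and O2-C1 is the bond to be broken. Two further bonds change between the carbons: C3-C6 drops from a triple to a double bond, and C1-C3 rises to a double bond.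

What is the starting molecule? It is an open-chain alcohol of six carbons with two terminal alkynes. C1 is its stereocentre and bears one hydrogen, the hydroxyl oxygen O2, the alkyne carbon C3 and a methylene group. That methylene group links C1 to the second alkyne. C3 carries no hydrogen; its neighbours are C1 and C6, and C6 carries the terminal hydrogen of the alkyne.

What is new in the product? C1, C3 and C6 now form an allene with C3 at its centre. C1 bears a hydrogen and the methylene group, and C6 bears a hydrogen and the hydroxyl group of O2.

What do the reacting atoms form at the saddle point? O2, C1, C3 and C6 form a ring of four atoms there.

The two barriers told here count from the minimum at the reactant end of the path; in this class one molecule passes through the saddle point; all at B3LYP-D3(BJ)/def2-SVP in the gas phase, the geometries and harmonic frequencies too. Vibrations keep half a quantum each even at absolute zero: the zero-point energy; its change on the way to the saddle point goes into the barrier. This step's barrier is 67.1 kcal/mol in electronic energy and 65.6 kcal/mol with zero-point energy: a correction of -1.5 kcal/mol. 33 steps counted for the class: a median correction of -1.7 kcal/mol, four in five between -2.1 kcal/mol and -1.5 kcal/mol; this step's correction lies at the upper end of that range. The rule to carry over: electronic barrier less 1.7 kcal/mol gives the barrier with zero-point energy, within 0.4 kcal/mol for at least four in five counted steps. Applied here the rule yields 65.4 kcal/mol, the calculation 65.6 kcal/mol; that leaves 0.2 kcal/mol, which is inside the margin.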